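How close can a forecast come to this transition state when it starts from nothing but the structures?

Let us begin with what the forecaster could see, and what not. It saw the drawn step, the bonds that change, the level and the medium. It saw no length, no charge and no energy from the calculation. Here is the step as drawn: `CC(=O)[CH:8]=[N+:3]=[N-:7].C/[CH:2]=[CH:5]/C1CCC1>>CC(=O)[C@H:8]1[N:3]=[N:7][C@@H:2](C)[C@@H:5]1C1CCC1`.

The step drawn here, read from left to right, is a 1,3-dipolar cycloaddition of a diazo compound to an alkene.

Partner A is `CC(=O)[CH:8]=[N+:3]=[N-:7]`, which bears N3, N7 and C8, and partner B is `C/[CH:2]=[CH:5]/C1CCC1`, which bears C2 and C5. Read the drawing atom by atom. C8 carries the acetyl group and is bonded to N3, and N3 is bonded to the terminal nitrogen N7. In partner B, C2 carries the methyl group and C5 carries the cyclobutyl group. The new bonds are C8-C5 and N7-C2, and they close a ring of five atoms: C8, N3, N7, C2 and C5.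

Now follow the forecaster's reasoning. The forecaster reasoned that the acetyl group lowered the accepting orbital of the dipole. It thought the main interaction would be the filled alkene orbital donating into the dipole. The forecaster judged the alkene to be unactivated, with both of its carbons substituted. The forecaster reasoned that bringing two molecules together would carry an entropic cost. The forecaster expected the barrier to come from that cost and from an electronically unspectacular pairing. For the lengths, the forecaster expected C8-C5 to form ahead of N7-C2. It reasoned that the diazo carbon was the softer and more polarizable end. The forecaster thought the forming nitrogen-carbon bond would be the longer of the two. The forecaster pictured both new bonds as still stretched, with the ring already taking shape. The forecaster concluded that the transition state would be central.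

Now we can turn to the calculation. It locates a saddle point with a single imaginary frequency of 453i cm-1, and the path has a single stage.

Take the carbon-carbon bond. The finished ring has C8-C5 at 1.53 Å at the product end of the path, and the saddle point has C8-C5 at 2.24 Å at the transition state. The forecast of 2.22 Å for C8-C5 is 0.02 Å shorter than the calculated value and counts as a hit.

Now the nitrogen-carbon bond. The finished ring has N7-C2 at 1.49 Å at the product end of the path, and the saddle point has N7-C2 at 2.18 Å at the transition state. The forecast of 2.45 Å for N7-C2 is 0.27 Å longer than the calculated value. The guess that N7-C2 would be the longer forming bond does not hold: it is slightly shorter than C8-C5.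

How far have the bonds come at that point? By bond order is meant the Wiberg bond order in the IAO basis, by charge the IAO charge, at B3LYP-D3(BJ)/def2-SVP. The two new bonds show a C8-C5 bond order of 0.34 at the transition state and an N7-C2 bond order of 0.35. Among the bonds already present, the saddle point has a C8-N3 bond order of 1.22, a C5-C2 bond order of 1.50 and an N3-N7 bond order of 2.25. C8-C5 has made 35% of its change in bond order, and N7-C2 has made 36% of its change in bond order. N7-C2 and C8-C5 are about equally far along at the transition state. On average the two forming bonds stand at 35% of their change in bond order at the transition state. The blind forecast that the transition state would be central does not hold: this is an early transition state.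

That leaves the energy. Here the level is ωB97M-V/def2-TZVP//B3LYP-D3(BJ)/def2-SVP in the gas phase, energies are told in free energy (harmonic, 1 M) and a barrier is measured from the separated molecules, save where something else is named. Start with what each partner pays to reach the saddle point. The electronic distortion energy of partner B at B3LYP-D3(BJ)/def2-SVP in the gas phase, 9.2 kcal/mol, is smaller than that of partner A, 25.1 kcal/mol. Split up in this way, the 25.1 kcal/mol of electronic energy to distort partner A, the 9.2 kcal/mol of electronic energy to distort partner B and the electronic interaction energy of -19.7 kcal/mol between them add up to the barrier of 14.6 kcal/mol in electronic energy above the separated molecules at B3LYP-D3(BJ)/def2-SVP in the gas phase.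

Now for the free energy. Level after level on the same structures (the saddle point and the minima on both sides, from B3LYP-D3(BJ)/def2-SVP), the barrier in free energy (harmonic, 1 M) above the separated molecules in the gas phase reads 27.1 kcal/mol at B3LYP-D3(BJ)/def2-SVP, 30.8 kcal/mol at M06-2X/6-311+G(d,p), 33.9 kcal/mol at M06-2X/def2-TZVP, 33.9 kcal/mol at ωB97X-D/def2-TZVP and 31.8 kcal/mol at ωB97M-V/def2-TZVP. The blind forecast of 26.0 kcal/mol for the barrier in free energy (harmonic, 1 M) above the separated molecules at ωB97M-V/def2-TZVP//B3LYP-D3(BJ)/def2-SVP in the gas phase lies 5.8 kcal/mol under the calculated value.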